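I look first at the reacting atoms as drawn in `C[N:7](C)Cc1ccoc1.N#C[CH2:8][Br:9]>>C[N+:7](C)(Cc1ccoc1)[CH2:8]C#N.[Br-:9]`. N7 carries two methyl groups and a methylene that leads to the furan ring. C8 is a methylene joined to the cyano group and to Br9. On the right, N7 carries four carbons and a formal positive charge. Br9 stands alone as bromide. So N7-C8 forms and C8-Br9 breaks. As drawn, from left to right, this step is a Menshutkin reaction (an amine with an alkyl halide).

What should the structures alone lead me to expect? I have a blind forecast to go on. The forecaster reasoned that the furan ring would only slightly weaken the amine as a donor. It argued that the cyano group on C8 would delocalize negative charge developing at that carbon, but this premise is probably mistaken, since in a Menshutkin reaction the negative charge develops on the departing bromide. It thought bromide would be a good leaving group. The forecaster concluded that the barrier should lie clearly below that of a plain methyl bromide alkylation. The forecaster reasoned that the cyano group would make the product cation somewhat less stable than an all-alkyl one. It expected the polar continuum to favour bromide and the ammonium ion, and it thought the step would still run distinctly downhill.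

Now I need a height, and I fix the convention before I take one. What follows is electronic energy at ωB97M-V/def2-TZVP on geometries from B3LYP-D3(BJ)/ma-def2-SVP (with p functions on hydrogen) in a conductor-like polarizable continuum model of acetonitrile wherever nothing else is named, with each barrier counted from the separated molecules; the geometries were optimised in that medium too. The calculation gives a barrier of 11.3 kcal/mol in electronic energy above the separated molecules at ωB97M-V/def2-TZVP//B3LYP-D3(BJ)/ma-def2-SVP (with p functions on hydrogen) in a conductor-like polarizable continuum model of acetonitrile. The blind forecast of 16.0 kcal/mol for the barrier in electronic energy above the separated molecules at ωB97M-V/def2-TZVP//B3LYP-D3(BJ)/ma-def2-SVP (with p functions on hydrogen) in a conductor-like polarizable continuum model of acetonitrile lies 4.7 kcal/mol over the calculated value.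

That is the bare electronic figure. I go through the kinds of energy one at a time and stay at the separated molecules. Zero-point energy comes next, and with it I have a barrier of 12.7 kcal/mol in electronic energy with zero-point energy above the separated molecules at ωB97M-V/def2-TZVP//B3LYP-D3(BJ)/ma-def2-SVP (with p functions on hydrogen) in a conductor-like polarizable continuum model of acetonitrile. Enthalpy brings a barrier of 12.7 kcal/mol in enthalpy above the separated molecules at ωB97M-V/def2-TZVP//B3LYP-D3(BJ)/ma-def2-SVP (with p functions on hydrogen) in a conductor-like polarizable continuum model of acetonitrile. Then free energy, harmonic to begin with: here I find a barrier of 24.7 kcal/mol in free energy (harmonic, 1 atm) above the separated molecules at ωB97M-V/def2-TZVP//B3LYP-D3(BJ)/ma-def2-SVP (with p functions on hydrogen) in a conductor-like polarizable continuum model of acetonitrile.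

The low modes are my next item. The treatment after Grimme gives each vibration an entropy between that of a harmonic oscillator and that of a free rotor, closer to the rotor the softer the vibration, while zero-point energy and enthalpy stay harmonic. With that treatment I have a barrier of 25.7 kcal/mol in free energy (low modes after Grimme, 1 atm) above the separated molecules at ωB97M-V/def2-TZVP//B3LYP-D3(BJ)/ma-def2-SVP (with p functions on hydrogen) in a conductor-like polarizable continuum model of acetonitrile. The standard state is the last change of this kind. It brings a barrier of 22.8 kcal/mol in free energy (harmonic, 1 M) above the separated molecules at ωB97M-V/def2-TZVP//B3LYP-D3(BJ)/ma-def2-SVP (with p functions on hydrogen) in a conductor-like polarizable continuum model of acetonitrile. The low-mode treatment on that standard state stands at a barrier of 23.8 kcal/mol in free energy (low modes after Grimme, 1 M) above the separated molecules at ωB97M-V/def2-TZVP//B3LYP-D3(BJ)/ma-def2-SVP (with p functions on hydrogen) in a conductor-like polarizable continuum model of acetonitrile.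

Now I move the zero to the complex of the two partners. That start gives a barrier of 14.3 kcal/mol in electronic energy above the complex of the two partners at ωB97M-V/def2-TZVP//B3LYP-D3(BJ)/ma-def2-SVP (with p functions on hydrogen) in a conductor-like polarizable continuum model of acetonitrile. In harmonic free energy the same start comes to a barrier of 17.6 kcal/mol in free energy (harmonic, 1 atm) above the complex of the two partners at ωB97M-V/def2-TZVP//B3LYP-D3(BJ)/ma-def2-SVP (with p functions on hydrogen) in a conductor-like polarizable continuum model of acetonitrile. With the low modes treated after Grimme I get a barrier of 16.3 kcal/mol in free energy (low modes after Grimme, 1 atm) above the complex of the two partners at ωB97M-V/def2-TZVP//B3LYP-D3(BJ)/ma-def2-SVP (with p functions on hydrogen) in a conductor-like polarizable continuum model of acetonitrile.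

I want one further figure for the distance between the two zeros. Counted from the complex of the two partners the barrier in electronic energy at B3LYP-D3(BJ)/ma-def2-SVP (with p functions on hydrogen) in a conductor-like polarizable continuum model of acetonitrile is 5.0 kcal/mol higher than counted from the separated molecules. The depth of the complex is no sharp number here: in a double-zeta basis close partners borrow each other's basis functions, and that lowers both the complex and the transition state by a few kcal/mol against the separated molecules.

I finish with where the step leads. The path ends at a reaction energy in electronic energy between the minima at the two ends of the path at B3LYP-D3(BJ)/ma-def2-SVP (with p functions on hydrogen) in a conductor-like polarizable continuum model of acetonitrile that comes to -25.7 kcal/mol. The better-named pair of minima has a reaction energy in electronic energy between the minima at the two ends of the path at ωB97M-V/def2-TZVP//B3LYP-D3(BJ)/ma-def2-SVP (with p functions on hydrogen) in a conductor-like polarizable continuum model of acetonitrile that comes to -24.5 kcal/mol. The separate molecules have a reaction energy in electronic energy between the separate, relaxed molecules of the two sides at ωB97M-V/def2-TZVP//B3LYP-D3(BJ)/ma-def2-SVP (with p functions on hydrogen) in a conductor-like polarizable continuum model of acetonitrile that comes to -20.8 kcal/mol. The blind forecast of -14.0 kcal/mol for the reaction energy in electronic energy between the separate, relaxed molecules of the two sides at ωB97M-V/def2-TZVP//B3LYP-D3(BJ)/ma-def2-SVP (with p functions on hydrogen) in a conductor-like polarizable continuum model of acetonitrile lies 6.8 kcal/mol over the calculated value.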